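`C[c:3]1c(=O)o[cH:9][cH:7][cH:6]1.FC(F)(F)[C:8]#[CH:5]>>C[C@@:3]12C(=O)O[C@@H:9]([CH:7]=[CH:6]1)[CH:5]=[C:8]2C(F)(F)F`

`O=c1o[cH:9][cH:7][cH:6][c:3]1C(F)(F)F.FC(F)(F)[C:8]#[CH:5]>>O=C1O[C@@H:9]2[CH:7]=[CH:6][C@@:3]1(C(F)(F)F)[C:8](C(F)(F)F)=[CH:5]2`

The pair shown is made of two reactions of a single class: each time, from left to right as drawn, a Diels-Alder reaction of a 2-pyrone with an alkyne.

Same in both: the alkyne, with a trifluoromethyl group on C8 and a hydrogen on C5, and a pyrone ring built from C3, C6, C7, C9, the ring oxygen and the carbonyl carbon. In the methyl member and in the trifluoromethyl member alike, the left-hand side is two molecules, pyrone plus alkyne, and the right-hand side is one bridged bicyclic molecule. C3 and C9 are its bridgeheads, linked by three two-atom bridges: the carbonyl carbon with the ring oxygen, C6-C7, and C8-C5.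

Two bonds form, the same two in both members: C3-C8 and C9-C5. No bond breaks as drawn. Within the pyrone ring, C3-C6 drops to a single bond, C7-C9 drops to a single bond, and C6-C7 rises to a double bond. C8-C5 is drawn triple on the left-hand side and double on the right-hand side.

The changed group is the one on C3: a methyl group in the methyl member, a trifluoromethyl group in the trifluoromethyl member. On both sides it sits directly on an atom whose bonds change. On the left-hand side C3 is a ring carbon between C6 and the carbonyl carbon. On the right-hand side C3 is a bridgehead bearing that group, with C8 as its new neighbour.

For both members the reaction energy is taken between the separate, relaxed molecules of the two sides, right-hand side less left-hand side; structures are not part of the comparison: reactants and products are those of B3LYP-D3(BJ)/def2-SVP, and so are the harmonic frequencies; which member has the lower, that is the more negative, reaction energy is said only for differences above 1.0 kcal/mol; the four reaction energies are computed at B3LYP-D3(BJ)/def2-SVP for the gas phase; zero-point correction means adding, for each molecule, the energy that its harmonic vibrations keep at absolute zero.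

The methyl member's reaction energy in electronic energy amounts to -42.2 kcal/mol, the trifluoromethyl member's to -39.7 kcal/mol; the two differ by 2.5 kcal/mol, with the methyl member the lower.

The methyl member has a reaction energy of -37.9 kcal/mol in the zero-point-corrected energy, the trifluoromethyl member one of -35.9 kcal/mol: a difference of 2.0 kcal/mol, and the methyl member lies lower.

The difference, the trifluoromethyl member's reaction energy less the methyl member's, is itself a reaction energy: that of a formal exchange, the trifluoromethyl member's reaction run forwards and the methyl member's run backwards.

The shifts from electronic energy to the zero-point-corrected energy are +4.3 kcal/mol (the methyl member) and +3.8 kcal/mol (the trifluoromethyl member): the difference goes from +2.5 kcal/mol to +2.0 kcal/mol, a change of 0.5 kcal/mol.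

The count for this class covers 550 pairs built from 320 reactions: the median shift of a reaction energy is 4.2 kcal/mol in size, the median change of a difference 0.2 kcal/mol; eight in ten differences change by 0.6 kcal/mol or less; 430 pairs can be ranked in electronic energy, and in the zero-point-corrected energy the ranking is unchanged in 407, reversed in none and lost, as too close, in 23; this pair is one of the pairs counted for the class.

Given a further pair from this class, the difference in the zero-point-corrected energy can be put equal to the one in electronic energy, a rule that is off by 0.6 kcal/mol or less eight times out of ten; of the 430 ranked pairs the ranking survives in 407; one reaction energy alone shifts by 4.2 kcal/mol in the median, at least double the 0.2 kcal/mol of a difference; whether the harmonic treatment is right in itself, these counts do not say.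

This pair: a change of 0.5 kcal/mol in the difference, within the 0.6 kcal/mol that covers eight pairs in ten; and the methyl member keeps the lower reaction energy from electronic energy to the zero-point-corrected energy.

How often such an estimate holds was counted on some computed cases of the class; for further cases it may hold less often.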